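Start with the drawing, class, and look at what sits on the reacting atoms: `C[Si](C)(C)O/[CH:3]=[CH:2]/[CH2:9][O:6][C:1](C)=[NH:7]>>C[Si](C)(C)O[C@H:3]([NH:7][C:1](C)=[O:6])[CH:2]=[CH2:9]`. C3 carries the trimethylsiloxy group and is double-bonded to C2, C9 is a methylene joined to O6, and C1 bears a methyl group and is double-bonded to N7. What has to change? N7-C3 forms and O6-C9 breaks. C2-C3 drops to a single bond, C9-C2 rises to a double bond, C1-O6 rises to a double bond, and N7-C1 drops to a single bond. As drawn, from left to right, this step is a [3,3]-sigmatropic rearrangement of an allylic imidate to an amide (the Overman type). In the calculation the reacting atoms form a ring of six atoms at the saddle point, shaped as a chair.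

What might you expect from the structures alone? The forecaster expected the new amide carbonyl to be a strong gain. It thought the lost conjugation of the siloxy alkene and the new terminal vinyl group would count against that. The forecaster concluded that the step should release energy overall. For the barrier, the forecaster reasoned that the siloxy oxygen would stabilize positive character at C3. It argued that the barrier should sit somewhat below that of a plain allyl imidate.

So how high is the barrier? First fix the convention: energies are given in electronic energy at ωB97M-V/def2-TZVP//B3LYP-D3(BJ)/def2-SVP in the gas phase and a barrier is counted from the reactant at its lowest located minimum, unless something else is named. The calculation gives a barrier of 34.7 kcal/mol in electronic energy above the reactant at its lowest located minimum at ωB97M-V/def2-TZVP//B3LYP-D3(BJ)/def2-SVP in the gas phase. The blind forecast of 25.0 kcal/mol for the barrier in electronic energy above the reactant at its lowest located minimum at ωB97M-V/def2-TZVP//B3LYP-D3(BJ)/def2-SVP in the gas phase turned out 9.7 kcal/mol too low.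

Now walk through the kinds of energy. The first stop is a barrier of 33.2 kcal/mol in electronic energy with zero-point energy above the reactant at its lowest located minimum at ωB97M-V/def2-TZVP//B3LYP-D3(BJ)/def2-SVP in the gas phase. Next comes a barrier of 32.7 kcal/mol in enthalpy above the reactant at its lowest located minimum at ωB97M-V/def2-TZVP//B3LYP-D3(BJ)/def2-SVP in the gas phase. The free energy appears as a barrier of 35.0 kcal/mol in free energy (harmonic, 1 atm) above the reactant at its lowest located minimum at ωB97M-V/def2-TZVP//B3LYP-D3(BJ)/def2-SVP in the gas phase. Treat the low modes differently and you read a barrier of 34.1 kcal/mol in free energy (low modes after Grimme, 1 atm) above the reactant at its lowest located minimum at ωB97M-V/def2-TZVP//B3LYP-D3(BJ)/def2-SVP in the gas phase. What is a standard state? For a free energy of a dissolved species, it is the reference concentration to which that free energy is referred. The molar state gives a barrier of 35.0 kcal/mol in free energy (harmonic, 1 M) above the reactant at its lowest located minimum at ωB97M-V/def2-TZVP//B3LYP-D3(BJ)/def2-SVP in the gas phase. With the low modes treated the other way, you read a barrier of 34.1 kcal/mol in free energy (low modes after Grimme, 1 M) above the reactant at its lowest located minimum at ωB97M-V/def2-TZVP//B3LYP-D3(BJ)/def2-SVP in the gas phase.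

From where do you count? The minimum at the reactant end of the path is a starting point of its own, and from it the calculation has a barrier of 34.7 kcal/mol in electronic energy above the minimum at the reactant end of the path at ωB97M-V/def2-TZVP//B3LYP-D3(BJ)/def2-SVP in the gas phase.

And where does the step lead? The path shows a reaction energy of -14.5 kcal/mol in electronic energy between the minima at the two ends of the path at ωB97M-V/def2-TZVP//B3LYP-D3(BJ)/def2-SVP in the gas phase. It also shows a reaction energy of -16.6 kcal/mol in electronic energy between the minima at the two ends of the path at B3LYP-D3(BJ)/def2-SVP in the gas phase. This step has a reaction energy of -19.7 kcal/mol in electronic energy between the reactant and the product, each at its lowest located minimum at ωB97M-V/def2-TZVP//B3LYP-D3(BJ)/def2-SVP in the gas phase. The blind forecast of -15.0 kcal/mol for the reaction energy in electronic energy between the reactant and the product, each at its lowest located minimum at ωB97M-V/def2-TZVP//B3LYP-D3(BJ)/def2-SVP in the gas phase turned out 4.7 kcal/mol too high.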